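Two bonds have to break in `COC(=O)[C@:2]12C[C@@H]([Se]C)[C@H:7]([CH:8]=[CH:9]1)[O:1][C:3]2=O>>COC(=O)[C:2]1=[CH:9][CH:8]=[CH:7][C@H]([Se]C)C1.O=[C:3]=[O:1]`: C2-C3 and C7-O1. The step drawn here, read from left to right, is a retro-Diels-Alder loss of carbon dioxide from the bicyclic adduct of a 2-pyrone and an alkene.

What do you have on the left? A bicycle: two bridgehead carbons joined by three bridges of two atoms each. C2 and C7 are the bridgeheads. One bridge runs from C2 through C3, which carries a carbonyl oxygen, and O1 to C7. A second runs from C2 through C9 and C8 to C7, with a double bond between C9 and C8. The third runs from C2 through a methylene carbon and a carbon bearing a methylselanyl group to C7.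

What else sits at the bridgeheads? C2 carries a methyl ester group, bound through its carbonyl carbon, and C7 carries one hydrogen.

And on the right? Two molecules. One is carbon dioxide, built from C3, O1 and the carbonyl oxygen of C3. The other is a six-membered carbon ring with two double bonds, a methyl ester group and a methylselanyl group.

Which bonds are new? No bond joins two atoms that were apart on the left. Instead, C2-C9 rises to a double bond, C8-C7 rises to a double bond, and C9-C8 drops to a single bond. O1-C3 also rises to a double bond. On the ring side, C2 ends up with three neighbours: the ester carbon, the methylene carbon and C9. C7 also has three: its hydrogen, C8 and the carbon bearing selenium.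

Both levels are run on one set of geometries, from B3LYP-D3(BJ)/def2-SVP; a reaction energy is the difference between the separate, relaxed molecules of the two sides; the comparison is of electronic energies in the gas phase. The reaction energy of this step is -12.6 kcal/mol at B3LYP-D3(BJ)/def2-SVP, -8.8 kcal/mol at ωB97M-V/def2-TZVP: a shift of +3.8 kcal/mol. Among the 384 steps counted for this class, shifts run from +0.7 kcal/mol to +2.7 kcal/mol in eight cases of ten, with a median of +1.5 kcal/mol; among those counted, this step lies over that span. As to a further step of the class, the reaction energy at ωB97M-V/def2-TZVP is estimated as the one at B3LYP-D3(BJ)/def2-SVP plus 1.5 kcal/mol, allowing 1.2 kcal/mol, as far as that span reaches from the median; it is the shift's spread that the margin measures: how near either level comes to the true value is another matter. Worked on this step, -12.6 kcal/mol plus 1.5 kcal/mol makes -11.1 kcal/mol; the value computed at ωB97M-V/def2-TZVP is -8.8 kcal/mol, a gap of 2.3 kcal/mol, outside the margin.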